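Which bonds change in this step, and what barrier does the calculation give it? In the alkyne `COCC[C:8]#[CH:7]`, C7 carries a hydrogen and C8 carries a two-carbon chain that ends in a methoxy group; in nitrous oxide `[N-:5]=[N+:9]=[O:6]`, the central N9 is bonded to the terminal atoms N5 and O6; the product is `COCC[c:8]1[n:5][n:9][o:6][cH:7]1`. As drawn, from left to right, this step is a 1,3-dipolar cycloaddition of nitrous oxide to an alkyne. N5 bears the formal negative charge and N9 the formal positive charge, while O6 is neutral as drawn. C7-C8 is the triple bond of the alkyne. Two bonds form: O6-C7 joins the oxygen to the carbon with the hydrogen, and N5-C8 joins the terminal nitrogen to the carbon with the chain. The drawn product is a ring of five atoms with no formal charge, with N9 between N5 and O6. The barriers told here are electronic energies, all at B3LYP-D3(BJ)/def2-SVP; the zero of every barrier is the separated molecules; the structures are the gas-phase ones throughout, and a solvent model is laid on them in single-point calculations. The barrier of this step is 25.8 kcal/mol in a conductor-like polarizable continuum model of acetonitrile, 24.7 kcal/mol in the SMD (solvation model based on density) continuum model of acetonitrile; the shift with the change of model is -1.1 kcal/mol. Across the 99 steps counted in this class, the shifts centre on a median of -1.1 kcal/mol, with eight of ten inside -1.2 kcal/mol to -0.7 kcal/mol; this step belongs to those counted and lies within that span. With a further step of the class in view, to get the barrier in the SMD model of acetonitrile, take 1.1 kcal/mol off the one in the conductor-like model of acetonitrile; the margin that goes with the estimate is 0.4 kcal/mol, the span's greatest distance from the median; that margin is on the change of model alone. Put to this step, the rule gives 25.8 kcal/mol less 1.1 kcal/mol, or 24.7 kcal/mol: to the tenth the barrier computed in the SMD model of acetonitrile; the barrier in the conductor-like model of acetonitrile, left as it is, lies 1.1 kcal/mol from the value computed in the SMD model of acetonitrile.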